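Start with `NC1CNC(=O)O1` as drawn, or with its labels, `N[CH:1]1[O:2][C:8](=O)N[CH2:9]1`. It is a ring of five atoms. C1 carries an amino group and one hydrogen, and it sits between the ring oxygen O2 and the methylene carbon C9. On the other side of O2 stands C8, which bears a carbonyl oxygen and is joined to the ring nitrogen. That nitrogen in turn is joined to C9, and so the ring is closed.

The products are `N[CH:1]=[O:2]` and `O=[C:8]1[CH2:9]N1`. To get there, C1-C9 breaks and C8-O2 breaks, so that C1 goes off with O2 and the amino group. C9-C8 forms, which closes a ring of three atoms out of C8, C9 and the nitrogen between them. C1-O2 rises to a double bond. The four reacting atoms C1, O2, C8 and C9 make up a ring of four atoms at the saddle point.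

What would one expect from the structures alone? The forecaster reasoned that the lone pairs on the amino nitrogen and on O2 would support C1 as its link to the methylene carbon stretches. It reasoned that C9 could only attack C8 if O2 was already leaving C8. The forecaster pictured a single pass over one transition state, in which C8-O2 would loosen ahead of the closing of C9-C8. The forecaster judged the reaction to be strongly uphill, so it expected a late transition state. It thought that closing a small ring on an unassisted carbonyl carbon should cost a great deal of energy.

Now to the path itself, with two conventions set down beforehand. On energies: unless something else is named, an energy here is an electronic energy at B3LYP-D3(BJ)/def2-SVP in the gas phase, and a barrier is counted from the minimum at the reactant end of the path. On bonding: bond orders are Wiberg bond orders in the IAO basis.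

The place to look on the way up is the link between C1 and the methylene carbon, set beside the two bonds at C8. 25% into the stretch of the path in which the bonds change, the electronic energy at B3LYP-D3(BJ)/def2-SVP in the gas phase stands at 60.3 kcal/mol above the minimum at the reactant end of the path; C9-C8 is 2.12 Å long (bond order 0.05), C1-C9 is 2.04 Å long (0.74), C8-O2 is 1.40 Å long (0.91).

How high is the top? The calculation finds a barrier of 92.7 kcal/mol in electronic energy above the minimum at the reactant end of the path at B3LYP-D3(BJ)/def2-SVP in the gas phase. A second functional on the same geometry gives a barrier of 94.2 kcal/mol in electronic energy above the minimum at the reactant end of the path at ωB97M-V/def2-TZVP//B3LYP-D3(BJ)/def2-SVP in the gas phase. On the height, the blind forecast of 65.0 kcal/mol for the barrier in electronic energy above the minimum at the reactant end of the path at B3LYP-D3(BJ)/def2-SVP in the gas phase came out 27.7 kcal/mol too low.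

Where does the top lie among the bond changes? The transition state lies at 64% of the stretch of the path in which the bonds change. As to its position, the blind forecast that the transition state would be late does not hold: judged by how far the bond changes have come, the transition state is central.

Past the top, the thing to watch is the three-membered ring and what remains between C8 and O2. 75% into the stretch of the path in which the bonds change, the electronic energy at B3LYP-D3(BJ)/def2-SVP in the gas phase stands at 87.7 kcal/mol above the minimum at the reactant end of the path; C9-C8 is 1.67 Å long (bond order 0.71), C1-C9 is 2.54 Å long (0.04), C8-O2 is 1.74 Å long (0.39).

Do the bonds change one after the other? For the two bonds that break, along the path C1-C9 changes before C8-O2. The blind forecast that C8-O2 would change before C9-C8 along the path gets no firm call: the printed bond orders point both ways, with C8-O2 slightly ahead on the way up and C9-C8 ahead past the top. Concerning the shape of the whole passage, the forecast that the path would run in one stage holds: along the path the bonds change in one stage.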